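Question: how high is the barrier for the exo cycloaddition of `ClC1=CC=CCC1` to `C=CC(N)=O`, with the amide carbonyl group s-cis to the reacting double bond beside it, and from which starting point and by which method is that figure counted?

Start with the drawn structures. In the ring compound `Cl[C:9]1=[CH:4][CH:7]=[CH:8]CC1`, C9 carries the chlorine atom and is joined on its other side to a methylene group of the ring. C4 and C7 are the inner carbons of the conjugated unit, each with one hydrogen, and C8 is its other end, next to the second ring methylene. In `NC(=O)[CH:2]=[CH2:5]`, C2 bears the amide group and C5 is the unsubstituted methylene end. Two bonds form, C9-C5 and C8-C2. C9-C4, C7-C8 and C5-C2 each drop to a single bond, and C4-C7 rises to a double bond. The reacting atoms make up a ring of six at the saddle point, and the product is `NC(=O)[C@H:2]1[CH2:5][C@:9]2(Cl)[CH:4]=[CH:7][C@H:8]1CC2`, with chlorine on the bridgehead C9.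

The forecaster reasoned that the ring already fixes the two double bonds in the arrangement needed for reaction, so that no price would be paid to reach it. It reasoned that the amide group pulls electron density from the alkene and should make it a good partner for the ring compound. From these two points it expected a barrier of middling height. For the reaction energy, the forecaster argued that two pi bonds are exchanged for two strong sigma bonds, so that the step should release a good deal of energy.

One convention comes before any figure: unless something else is named, an energy here is an electronic energy at ωB97M-V/def2-TZVP on geometries from B3LYP-D3(BJ)/def2-SVP in the gas phase, and a barrier is counted from the separated molecules. For this saddle point the calculation finds a barrier in electronic energy above the separated molecules at ωB97M-V/def2-TZVP//B3LYP-D3(BJ)/def2-SVP in the gas phase that comes to 18.2 kcal/mol. The blind forecast of 18.5 kcal/mol for the barrier in electronic energy above the separated molecules at ωB97M-V/def2-TZVP//B3LYP-D3(BJ)/def2-SVP in the gas phase lies 0.3 kcal/mol over the calculated value and counts as a hit. Across the whole step the energy change is a -39.9 kcal/mol reaction energy in electronic energy between the separate, relaxed molecules of the two sides at ωB97M-V/def2-TZVP//B3LYP-D3(BJ)/def2-SVP in the gas phase. On that quantity, the blind forecast of -35.0 kcal/mol for the reaction energy in electronic energy between the separate, relaxed molecules of the two sides at ωB97M-V/def2-TZVP//B3LYP-D3(BJ)/def2-SVP in the gas phase lies 4.9 kcal/mol over the calculated value.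

Now the starting point of the count. The two partners can form a complex on the way to the saddle point, and from there the optimised structures yield a barrier in electronic energy above the complex of the two partners at ωB97M-V/def2-TZVP//B3LYP-D3(BJ)/def2-SVP in the gas phase that comes to 23.3 kcal/mol. At the geometry's own method, counted from the complex of the two partners the barrier in electronic energy at B3LYP-D3(BJ)/def2-SVP in the gas phase is 7.5 kcal/mol higher than counted from the separated molecules. The depth of the complex is no sharp number here: in a double-zeta basis close partners borrow each other's basis functions, and that lowers both the complex and the transition state by a few kcal/mol against the separated molecules.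

Next the method, on unchanged geometries: with the saddle point and the minima on both sides kept as optimised at B3LYP-D3(BJ)/def2-SVP, the barrier in electronic energy above the separated molecules in the gas phase comes to 11.1 kcal/mol at B3LYP-D3(BJ)/def2-SVP, 11.0 kcal/mol at B3LYP-D3(BJ)/6-31G(d), 15.7 kcal/mol at B3LYP-D3(BJ)/def2-TZVP, 13.7 kcal/mol at M06-2X/6-31G(d) and 18.2 kcal/mol at ωB97M-V/def2-TZVP. Against the geometry's own method the steps can be taken singly. With the other small basis, in electronic energy in the gas phase, the change from B3LYP-D3(BJ)/def2-SVP to B3LYP-D3(BJ)/6-31G(d)//B3LYP-D3(BJ)/def2-SVP moves the barrier, counted from the separated molecules, by 0.1 kcal/mol, which counts as about the same. For the triple-zeta basis, in electronic energy in the gas phase, the change from B3LYP-D3(BJ)/def2-SVP to B3LYP-D3(BJ)/def2-TZVP//B3LYP-D3(BJ)/def2-SVP raises the barrier, counted from the separated molecules, by 4.6 kcal/mol. Finally, in electronic energy in the gas phase, the change from B3LYP-D3(BJ)/def2-SVP to M06-2X/6-31G(d)//B3LYP-D3(BJ)/def2-SVP raises the barrier, counted from the separated molecules, by 2.6 kcal/mol.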